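The methyl member: `C[C:8]#[N+:3][O-:4].COC[C:1]#[CH:5]>>COC[c:1]1[c:8](C)[n:3][o:4][cH:5]1`. The isopropyl member: `CC(C)[C:8]#[N+:3][O-:4].COC[C:1]#[CH:5]>>COC[c:1]1[c:8](C(C)C)[n:3][o:4][cH:5]1`. The two reactions drawn here belong to one class: read from left to right, each is a 1,3-dipolar cycloaddition of a nitrile oxide to an alkyne.

The single change between the two structures is the group on C8, a methyl group in the methyl member and an isopropyl group in the isopropyl member. In each member, that group is attached to the carbon end of a nitrile oxide, in which C8 is triple-bonded to N3 and N3 is bonded to O4. N3 carries a formal positive charge and O4 a formal negative charge. The alkyne is the same molecule in both members, a methyl ether of propargyl alcohol: C1 bears the methoxymethyl group and is triple-bonded to C5, the terminal carbon with its hydrogen. In both reactions, two bonds form, C8-C1 and O4-C5, and no drawn bond breaks. C8-N3 drops to a double bond, and C1-C5 drops to a double bond. The varied group therefore sits directly on a reacting atom, one that acquires a new bond to C1. The products are isoxazoles, each with a five-membered ring of C1, C8, N3, O4 and C5. In each ring, the varied group on C8 stands next to the methoxymethyl group on C1, and C5 keeps its hydrogen.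

Electronic energy and the level B3LYP-D3(BJ)/def2-SVP apply to every barrier here; both members' barriers are counted from the separated molecules; which barrier is the lower is said only for gaps over 1.0 kcal/mol; the energies in both media rest on the geometries optimised in the gas phase. In the gas phase one finds a barrier of 9.0 kcal/mol for the methyl member and of 7.9 kcal/mol for the isopropyl member; the gap is 1.1 kcal/mol, and the lower barrier is the isopropyl member's. In a conductor-like polarizable continuum model of toluene, the methyl member has a barrier of 10.9 kcal/mol and the isopropyl member one of 9.7 kcal/mol: the two lie 1.2 kcal/mol apart, and the isopropyl member has the lower barrier. Going from the gas phase to the conductor-like model of toluene, the barrier of the methyl member moves by +1.9 kcal/mol, that of the isopropyl member by +1.8 kcal/mol; the gap between the two, counted as the isopropyl member's barrier less the methyl member's, changes from -1.1 kcal/mol to -1.2 kcal/mol, by 0.1 kcal/mol. Taking the counted pairs of the class together, 101 pairs of 82 reactions, a single barrier moves by a median of 1.1 kcal/mol, the gap of a pair by a median of 0.2 kcal/mol, signs left aside; eight of ten gaps stay within 0.4 kcal/mol; counted over the 51 pairs whose gap is called in the gas phase: the same order in the conductor-like model of toluene in 46, the other order in none, too close to call in 5; the count takes in this pair too. If a further pair of this class is in question, the gap in the conductor-like model of toluene is usually found within 0.4 kcal/mol of the gap in the gas phase; against a gap's 0.2 kcal/mol, a barrier's own median move is 1.1 kcal/mol: twice as much or more; how true the continuum model is lies outside these numbers. This pair's gap moves by 0.1 kcal/mol, within the allowance of 0.4 kcal/mol; and the order stands: the lower barrier is the isopropyl member's in the gas phase and in the conductor-like model of toluene.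

How often such an estimate holds was counted on some computed cases of the class; for further cases it may hold less often.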